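`[N-:7]=[N+:8]=[O:3].COC(=O)c1ccc([C:5]#[C:1]C)cc1`

The two carbons of the triple bond carry different groups: C1 bears a methyl group, and C5 bears a benzene ring whose para position holds a methyl ester, as the reaction shows: `[N-:7]=[N+:8]=[O:3].COC(=O)c1ccc([C:5]#[C:1]C)cc1>>COC(=O)c1ccc(-[c:5]2[o:3][n:8][n:7][c:1]2C)cc1`. As drawn, from left to right, this step is a 1,3-dipolar cycloaddition of nitrous oxide to an alkyne. The nitrous oxide is drawn as a chain of three atoms, N7, N8 and O3, joined by two double bonds, with a formal negative charge on the terminal N7 and a formal positive charge on the central N8. O3, the other end of that chain, carries no formal charge. Neither alkyne carbon bears a hydrogen atom. The new bond O3-C5 joins the oxygen end of the chain to the carbon bearing the aryl group, and the new bond N7-C1 joins the terminal nitrogen to the carbon bearing the methyl group. O3-N8, a double bond in the reactant, drops to a single bond. C5-C1, a triple bond in the alkyne, becomes a bond of the new ring. In the product, O3, N8, N7, C1 and C5 make up that ring, with N8 between O3 and N7, and the formal charges of the reactant are absent. Nothing was optimised in a solvent model: the gas-phase geometries are kept, and the energy in such a model is computed on them as they are; barriers are told in electronic energy, at B3LYP-D3(BJ)/def2-SVP; each barrier stands above the separated molecules. The barrier of this step is 26.6 kcal/mol in a conductor-like polarizable continuum model of acetonitrile, 25.8 kcal/mol in the SMD (solvation model based on density) continuum model of acetonitrile, a shift of -0.8 kcal/mol with the change of model. Looking at all 119 counted steps of this class, the shift of the barrier has -1.1 kcal/mol as its median and -1.3 kcal/mol to -0.7 kcal/mol as the span of eight in ten; this step is one of the counted; it lies within that span. Where a further step of this class comes in, its barrier in the conductor-like model of acetonitrile less 1.1 kcal/mol stands for the one in the SMD model of acetonitrile, in most cases within 0.4 kcal/mol, the farthest that the span runs from its median; that margin is on the change of model alone. Worked through for this step, 26.6 kcal/mol less 1.1 kcal/mol equals 25.5 kcal/mol; computed in the SMD model of acetonitrile, the barrier is 25.8 kcal/mol, a distance of 0.3 kcal/mol, inside the margin; had nothing been taken off, 0.8 kcal/mol would lie between the two.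

How often such an estimate holds was counted on some computed cases of the class; for further cases it may hold less often.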